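`CN/[CH:2]=[CH:9]/[C:5](C)(N)[NH:4]C`

C5 is a saturated carbon that bears a methyl group, an amino group and the methylamino group of N4. Its neighbour C9 is joined by a double bond to C2, and C2 carries a second methylamino group. The reaction as drawn is `CN/[CH:2]=[CH:9]/[C:5](C)(N)[NH:4]C>>CN[CH:2](/[CH:9]=[C:5](\C)N)[NH:4]C`. N4 moves across this three-carbon chain: N4-C2 forms and C5-N4 breaks, while C9-C2 drops to a single bond and C5-C9 rises to a double bond. The reacting atoms form a ring of four atoms at the transition state. Each side holds one enamine and one carbon with two nitrogens.

The forecaster reasoned that a transition state between two such alike sides would lie midway. It reasoned that the four-membered arrangement would be tight and give poor overlap. It expected this geometry to govern the barrier, and it expected the nitrogen lone pair and the amino group on C5 to soften it. The forecaster argued that the amino group on C5 would stabilise positive character at C5 as the old bond stretched. It mistakenly expected the enamine nitrogen to make C2 electron rich, though the electron-rich carbon of this enamine is C9, and from that premise it reasoned that the departing group would move toward C2 only once the old bond had weakened. C5-N4 should therefore break ahead of the forming N4-C2. The forecaster pictured a path in two stages through the single transition state, with an ion-pair-like stretch before the new bond closed.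

The path itself comes next. Energies are given in electronic energy at B3LYP-D3(BJ)/def2-SVP in the gas phase, unless something else is named, and a barrier is counted from the minimum at the reactant end of the path. For the bonds, bond orders are Wiberg bond orders in the IAO basis. N4 is the atom to watch, with its distances to C5 and C2: at 1% of the stretch of the path in which the bonds change the electronic energy at B3LYP-D3(BJ)/def2-SVP in the gas phase is 26.9 kcal/mol above the minimum at the reactant end of the path, with N4-C2 at 2.56 Å (bond order 0.04), C5-N4 at 1.61 Å (0.89).

Where does the transition state lie? The transition state comes at 51% of the stretch of the path in which the bonds change. The blind forecast that the transition state would be central holds: judged by how far the bond changes have come at the transition state, 51% on average (under 40% early, over 60% late), the transition state is central; the per cent of the stretch says where it lies on the way, which is another measure.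

Do the two bonds at N4 change together or one after the other? The blind forecast that C5-N4 would change before N4-C2 along the path holds: along the path N4-C2 lags behind C5-N4. C5-N4 reaches half of its change at 28% of the stretch of the path in which the bonds change, and N4-C2 reaches half of its change at 73% of that stretch. The blind forecast that the path would run in two stages does not hold: along the path the bonds change in one stage.

The climb to the transition state comes out as a 59.0 kcal/mol barrier in electronic energy above the minimum at the reactant end of the path at ωB97M-V/def2-TZVP//B3LYP-D3(BJ)/def2-SVP in the gas phase. Beside it stands a 52.7 kcal/mol barrier in electronic energy above the minimum at the reactant end of the path at B3LYP-D3(BJ)/def2-SVP in the gas phase. The blind forecast of 38.0 kcal/mol for the barrier in electronic energy above the minimum at the reactant end of the path at B3LYP-D3(BJ)/def2-SVP in the gas phase came out 14.7 kcal/mol too low.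

N4 is the atom to watch again: at 75% of the stretch of the path in which the bonds change the electronic energy at B3LYP-D3(BJ)/def2-SVP in the gas phase is 48.2 kcal/mol above the minimum at the reactant end of the path, with N4-C2 at 2.11 Å (bond order 0.53), C5-N4 at 2.61 Å (0.11). At 75% of that stretch the path is not yet at its end: the energy there lies 45.6 kcal/mol above the minimum at the product end of the path. The calculation gives a reaction energy of 2.6 kcal/mol in electronic energy between the minima at the two ends of the path at B3LYP-D3(BJ)/def2-SVP in the gas phase.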